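Look at today's step with me: `CO[c:1]1o[cH:3][cH:6][cH:2]1.c1coc(C[CH:4]=[O:8])c1>>CO[C@@:1]12O[C@@H:3]([CH:6]=[CH:2]1)[C@H:4](Cc1ccco1)[O:8]2`. On seeing these structures the forecaster reasoned that the ring with the methoxy group would act as the diene and that the carbonyl of the other molecule would act as the dienophile.

The step drawn here, read from left to right, is a hetero-Diels-Alder reaction of a diene with a heterodienophile.

Partner A is `CO[c:1]1[cH:2][cH:6][cH:3]o1`, which bears C1, C2, C3 and C6, and partner B is `[O:8]=[CH:4]Cc1ccco1`, which bears C4 and O8.

What can you read off the drawing? C1 carries the methoxy group and sits next to the ring oxygen, and C3 sits on the other side of that oxygen. Two bonds form: C3-C4 is a new bond between a ring carbon and the carbonyl carbon, and C1-O8 is a new bond between the carbon with the methoxy group and the carbonyl oxygen. In the product C6-C2 rises to a double bond, while C3-C6, C2-C1 and C4-O8 each drop to a single bond. C1 ends up carrying three oxygens.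

What should the methoxy group do? The forecaster reasoned that it would push electron density into the ring and place the largest nucleophilic coefficient on the far end, C3. And the other partner? The forecaster judged that C4 would be the electrophilic end of the carbonyl and that O8 would be the electron-rich end. It expected C3-C4 to be the better formed of the two bonds at the transition state. The forecaster reasoned that C1-O8 would trail, because that bond would join an electron-rich carbon to an electron-rich oxygen, but it was probably mistaken about C1, which carries two oxygens and is the electron-poor end of the diene. It guessed a distance for each forming bond, with C1-O8 clearly the longer.

How high should the climb be? The forecaster argued that the furan would have to give up the stabilization of its ring. It thought an aliphatic aldehyde with no withdrawing group would make a weak dienophile. It assumed that nothing in the surroundings would help a polarized transition state. The forecaster judged that the methoxy group would lower the climb somewhat, and it guessed a figure for the barrier. And where would the transition state sit on the path? The forecaster reasoned that the two forming bonds at unequal stages and a furan ring already much changed would put it in the central region.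

Now for the calculation. How high is the climb? Here the level is ωB97M-V/def2-TZVP//B3LYP-D3(BJ)/def2-SVP in the gas phase, energies are told in electronic energy and a barrier is measured from the separated molecules, save where something else is named. The climb comes out as a 13.3 kcal/mol barrier in electronic energy above the separated molecules at ωB97M-V/def2-TZVP//B3LYP-D3(BJ)/def2-SVP in the gas phase. The blind forecast of 27.0 kcal/mol for the barrier in electronic energy above the separated molecules at ωB97M-V/def2-TZVP//B3LYP-D3(BJ)/def2-SVP in the gas phase was 13.7 kcal/mol too high.

And the far end of the path? Across the whole step the calculation reaches a reaction energy that comes to -8.5 kcal/mol in electronic energy between the separate, relaxed molecules of the two sides at ωB97M-V/def2-TZVP//B3LYP-D3(BJ)/def2-SVP in the gas phase.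

Which frontier orbitals face each other across the narrower gap? Partner A has the HOMO of partner A at -5.5 eV at B3LYP-D3(BJ)/def2-SVP and the LUMO of partner A at 0.7 eV at B3LYP-D3(BJ)/def2-SVP. Partner B has the HOMO of partner B at -6.3 eV at B3LYP-D3(BJ)/def2-SVP and the LUMO of partner B at -1.0 eV at B3LYP-D3(BJ)/def2-SVP. The gap from the HOMO of partner A to the LUMO of partner B at B3LYP-D3(BJ)/def2-SVP, 4.5 eV, is smaller than the gap from the HOMO of partner B to the LUMO of partner A at B3LYP-D3(BJ)/def2-SVP, 7.0 eV.

Now go to the saddle point itself, where the reacting atoms form a ring of six atoms on an exo path. The optimised structure has a C3-C4 distance of 1.82 Å at the transition state. The forecast of 2.05 Å for C3-C4 was 0.23 Å too long. The other forming bond shows a C1-O8 distance of 2.17 Å. The forecast of 2.45 Å for C1-O8 was 0.28 Å too long. For scale, the path finishes with a C3-C4 distance of 1.57 Å at the product end of the path and a C1-O8 distance of 1.46 Å.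

Distances alone give you no percentages, and you need one convention for those: by bond order is meant the Wiberg bond order in the IAO basis, by charge the IAO charge, at B3LYP-D3(BJ)/def2-SVP. How far has each new bond come? The bond order of C1-O8 at the transition state, 0.24, is smaller than that of C3-C4, 0.62. In terms of progress, C3-C4 stands at 66% of its change in bond order at the transition state, and C1-O8 stands at 27% of its change in bond order. On average the two forming bonds stand at 46% of their change in bond order, and the calculation reports a synchronicity of 0.58 at the transition state. What about the bonds of the old framework? The ring carries a C6-C2 bond order of 1.63 at the transition state, a C3-C6 bond order of 1.18 and a C2-C1 bond order of 1.19, and the carbonyl shows a C4-O8 bond order of 1.35. How does the path run? The path has a single stage, and along the path C3-C4 changes before C1-O8.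

That leaves the place of the saddle point on the path. The blind forecast that the transition state would be central holds: the saddle point is central.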